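`Br[C:7]#[N+:3][O-:5].FC(F)(F)[CH:9]=[O:1]>>FC(F)(F)[C@H:9]1[O:5][N:3]=[C:7](Br)[O:1]1`

`Br[C:7]#[N+:3][O-:5].[CH2:9]=[O:1]>>Br[C:7]1=[N:3][O:5][CH2:9][O:1]1`

The two reactions shown share their class: either one, taken from left to right as drawn, is a 1,3-dipolar cycloaddition of a nitrile oxide to a carbonyl group.

In both reactions the left-hand side holds the same nitrile oxide, `[O-:5][N+:3]#[C:7]Br`: C7 carries bromine and is triple-bonded to N3, and N3 is bonded to O5, with a positive formal charge on N3 and a negative one on O5. The other molecule on the left-hand side holds a carbonyl group, with C9 double-bonded to O1: it is `[O:1]=[CH:9]C(F)(F)F` in the trifluoromethyl member and `[CH2:9]=[O:1]` in the hydrogen member. The right-hand side of each reaction is a single molecule with a five-membered ring of the atoms C7, N3, O5, C9 and O1: `FC(F)(F)[C@H:9]1[O:5][N:3]=[C:7](Br)[O:1]1` in the trifluoromethyl member and `Br[C:7]1=[N:3][O:5][CH2:9][O:1]1` in the hydrogen member. Two bonds are new on the right-hand side, C7-O1 and O5-C9. C7-N3 drops to a double bond, O1-C9 drops to a single bond, and the two formal charges are gone. The one group that is changed stands on C9, an atom whose bonds change, on both sides of the reaction: the trifluoromethyl member has a trifluoromethyl group there, and the hydrogen member has a hydrogen atom in its place.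

The reaction energies compared are electronic ones, from the single level B3LYP-D3(BJ)/def2-SVP; a reaction energy is, for both members, the difference between the separate, relaxed molecules of the two sides, left-hand side subtracted from right-hand side; the same structures, those optimised in the gas phase, are used in both media; which member has the lower, that is the more negative, reaction energy is said only for differences above 1.0 kcal/mol. In the gas phase, -40.1 kcal/mol is computed as the reaction energy of the trifluoromethyl member, -38.9 kcal/mol as that of the hydrogen member, so that the trifluoromethyl member lies 1.2 kcal/mol lower. The trifluoromethyl member's reaction energy in a conductor-like polarizable continuum model of acetonitrile amounts to -38.2 kcal/mol, the hydrogen member's to -37.4 kcal/mol, 0.8 kcal/mol from each other: no lower member is named. On paper, the hydrogen member's reaction forwards and the trifluoromethyl member's backwards add up to an exchange, whose energy is the hydrogen member's reaction energy less the trifluoromethyl member's. Putting the conductor-like model of acetonitrile in place of the gas phase shifts the trifluoromethyl member's reaction energy by +1.9 kcal/mol and the hydrogen member's by +1.5 kcal/mol; the difference was +1.2 kcal/mol and becomes +0.8 kcal/mol: a change of 0.4 kcal/mol. Within the class (42 counted pairs from 42 reactions), a reaction energy shifts by 2.7 kcal/mol in the median, a difference by 0.4 kcal/mol (sizes only); eight in ten differences change by 0.7 kcal/mol at most; of 40 pairs with a lower member in the gas phase, that member is still the lower in the conductor-like model of acetonitrile in 37, the other one in none, and the call is too close in 3; this pair was itself counted for the class. If a pair is a new one of this class, take the difference in the conductor-like model of acetonitrile to be its value in the gas phase: within 0.7 kcal/mol of that value eight times out of ten; the ranking is kept in 37 of 40 ranked pairs; single reaction energies are shifted at least twice as much, 2.7 kcal/mol against 0.4 kcal/mol in the median; the counts compare one setting with the other and give no verdict on the continuum model. Carried over unchanged, this pair's difference would be off by 0.4 kcal/mol, within the 0.7 kcal/mol allowed; the ranking that can be given in the gas phase, with the trifluoromethyl member lower, is too close to call in the conductor-like model of acetonitrile.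

How often such an estimate holds was counted on some computed cases of the class; for further cases it may hold less often.

B3LYP-D3(BJ)/def2-SVP puts the gas-phase reaction energies too high: on the same geometries ωB97M-V/def2-TZVP gives -48.3 kcal/mol for the trifluoromethyl member and -47.5 kcal/mol for the hydrogen member.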